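`C[Si:4](C)(C)[O:7]/[CH:9]=[CH:2]\[CH:1]=[N:6]\C1CC1`

The bonds to be made and broken are N6-Si4 and O7-Si4 respectively, in this reaction: `C[Si:4](C)(C)[O:7]/[CH:9]=[CH:2]\[CH:1]=[N:6]\C1CC1>>C[Si:4](C)(C)[N:6](C1CC1)/[CH:1]=[CH:2]\[CH:9]=[O:7]`. The step drawn here, read from left to right, is a 1,5-shift of a silyl group from oxygen to nitrogen. The reactant is a silyl ether of an enol that ends in an imine, built on an open chain of five heavy atoms: O7, C9, C2, C1 and N6. Si4 carries three methyl groups, and its fourth bond goes to O7. C9 and C2 share a double bond, C2 and C1 a single bond, and C1 and N6 a double bond. Each of the three chain carbons carries one hydrogen. N6 has two neighbours here, C1 and a cyclopropyl group. O7 and C1 stand cis across the double bond between C9 and C2, while C2 and the cyclopropyl group stand trans across the double bond at N6. The product is an aldehyde with a silylated enamine nitrogen at the other end of the chain. N6-Si4 is the new bond, and O7-Si4 is lost, leaving O7 bound to C9 alone. C9-O7 rises to a double bond, and C2-C9 drops to a single bond. C1-C2 rises to a double bond, and N6-C1 drops to a single bond. N6 now has three neighbours: Si4, C1 and the cyclopropyl group. N6 and C9 stand cis across C1-C2. Reaction energies are differences between the reactant and the product, each at its lowest located minimum; all energies are electronic energies in the gas phase; both levels are run on one set of geometries, from B3LYP-D3(BJ)/def2-SVP. This step's reaction energy reads 1.9 kcal/mol at B3LYP-D3(BJ)/def2-SVP and 5.8 kcal/mol at B3LYP-D3(BJ)/def2-TZVP; that is a shift of +3.9 kcal/mol. In this class, with 38 steps counted, the shift has a median of +1.5 kcal/mol, eight of ten from +1.1 kcal/mol to +2.2 kcal/mol; this step is not among those counted; it lies over that span. As to a further step of the class, its reaction energy at B3LYP-D3(BJ)/def2-SVP plus 1.5 kcal/mol stands for the one at B3LYP-D3(BJ)/def2-TZVP, usually to within 0.7 kcal/mol, as far as that span reaches from the median; it is the shift's spread that the margin measures: how near either level comes to the true value is another matter. This step by the rule: 1.9 kcal/mol plus 1.5 kcal/mol comes to 3.4 kcal/mol; the value computed at B3LYP-D3(BJ)/def2-TZVP is 5.8 kcal/mol; the two values lie 2.4 kcal/mol apart, outside the margin; the rule aside, 3.9 kcal/mol separates the value at B3LYP-D3(BJ)/def2-SVP from the value at B3LYP-D3(BJ)/def2-TZVP.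

How often such an estimate holds was counted on some computed cases of the class; for further cases it may hold less often.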